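Let us begin with what the forecaster had on its board: the two structures, the bonds that change, the level, the medium and the question asked. It had no energy, no length and no charge from the calculation in front of it, and we keep to that limit for a moment as well. We write the step out in full so that everyone can follow the labels: `CCC[C:4]#[N+:8][S-:5].C[C:7]#[C:6]C=O>>CCC[c:4]1[n:8][s:5][c:7](C)[c:6]1C=O`.

As drawn, from left to right, this step is a 1,3-dipolar cycloaddition of a nitrile sulfide to an alkyne.

Partner A is `CCC[C:4]#[N+:8][S-:5]`, which bears C4, S5 and N8, and partner B is `C[C:7]#[C:6]C=O`, which bears C6 and C7.

Reading the drawing from left to right, C4 carries the propyl chain and is triply bonded to N8, and S5 sits at the end of that chain of atoms. In partner B, C6 bears the aldehyde group and C7 bears the methyl group. Two bonds form, C4-C6 and S5-C7. The product is drawn with a five-membered ring.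

Now the reasoning from these structures alone. The forecaster reasoned that a nitrile sulfide would be a high-energy dipole and that an alkyne bearing an aldehyde would be a good partner. It concluded that the barrier from the complex should be low. It expected a transition state early on the reaction coordinate, with both forming bonds long. The forecaster judged that the size of sulfur would keep S5-C7 long in absolute terms. It guessed a C4-C6 contact shorter than S5-C7.

That is the forecast on the board, and we now open the calculation, starting with the overall form of the path. The path has a single stage. The saddle point on it has a single imaginary frequency of 327i cm-1. What moves in that mode? Of the stretching of the two forming bonds in the imaginary mode, C4-C6 makes up 68%. Of the stretching of the two forming bonds in the imaginary mode, S5-C7 makes up 32%.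

How far apart are the reacting ends at the top of the path? We take the carbon-carbon contact, and we put the finished bond on the board beside it. The optimised structures have C4-C6 measuring 1.45 Å at the product end of the path and C4-C6 measuring 2.40 Å at the transition state. The forecast of 2.30 Å for C4-C6 was 0.10 Å too short, which counts as a hit.

At the sulfur end we do the same, and the computed path has S5-C7 measuring 1.72 Å at the product end of the path and S5-C7 measuring 2.56 Å at the transition state. The forecast of 2.42 Å for S5-C7 was 0.14 Å too short, which counts as a hit.

Lengths of different atom pairs are awkward to compare by eye, so we turn to bond orders next. Charges are IAO charges and bond orders are Wiberg bond orders in the IAO basis, at B3LYP-D3(BJ)/def2-SVP. The bond order of C4-C6 at the transition state, 0.19, is smaller than that of S5-C7, 0.30. The two multiple bonds of the partners stand at a bond order of 2.26 for C4-N8 at the transition state and a bond order of 2.42 for C6-C7. How far have the new bonds come? C4-C6 has made 16% of its change in bond order, and S5-C7 has made 24% of its change in bond order. On average the two forming bonds stand at 20% of their change in bond order, with a synchronicity of 0.80 at the transition state. The blind forecast that the transition state would be early holds: the saddle point is early.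

What remains is the height of the climb, and we need a convention for it. What follows is electronic energy at ωB97M-V/def2-TZVP on geometries from B3LYP-D3(BJ)/def2-SVP in the gas phase wherever nothing else is named, with each barrier counted from the complex of the two partners. We look at the cost of bending the partners into shape. The electronic distortion energy of partner A at B3LYP-D3(BJ)/def2-SVP in the gas phase, 11.8 kcal/mol, and that of partner B, 11.2 kcal/mol, are about the same. Against that cost stands an electronic interaction energy of -20.7 kcal/mol between the two distorted partners at the transition state at B3LYP-D3(BJ)/def2-SVP in the gas phase. The full path, from one end to the other, comes with a -77.5 kcal/mol reaction energy in electronic energy between the minima at the two ends of the path at ωB97M-V/def2-TZVP//B3LYP-D3(BJ)/def2-SVP in the gas phase.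

Now for the height itself: keeping the structures of the saddle point and of the minima on both sides as B3LYP-D3(BJ)/def2-SVP gave them, the barrier in electronic energy above the complex of the two partners in the gas phase is 14.4 kcal/mol at B3LYP-D3(BJ)/def2-SVP, 14.6 kcal/mol at B3LYP-D3(BJ)/6-31G(d), 16.4 kcal/mol at M06-2X/6-311+G(d,p), 13.2 kcal/mol at PBE0-D3(BJ)/def2-SVP and 15.9 kcal/mol at ωB97M-V/def2-TZVP. The blind forecast of 11.0 kcal/mol for the barrier in electronic energy above the complex of the two partners at ωB97M-V/def2-TZVP//B3LYP-D3(BJ)/def2-SVP in the gas phase was 4.9 kcal/mol too low.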